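`Clc1ccc(-c2cc[c:4]([N:6]=[N+:3]=[N-:2])[n:5]c2)cc1`

Notes to self on the azide closure. The azide group sits on C4 of a six-membered ring with one nitrogen, and that ring nitrogen N5 is the direct neighbour of C4. Across the ring from C4 stands a chlorophenyl group, with the chlorine para to the link between the two rings. As drawn, the step is `Clc1ccc(-c2cc[c:4]([N:6]=[N+:3]=[N-:2])[n:5]c2)cc1>>Clc1ccc(-c2cc[c:4]3[n:6][n:3][n:2][n:5]3c2)cc1`.

Walk the azide outward: N6 is bonded to C4, N3 is the middle nitrogen, N2 is the terminal one. N3 carries the formal plus and N2 the formal minus. N2 is the end of a chain that starts at C4, and N5 is bonded to C4 as well, so a bond from N2 to N5 closes a ring. Count the atoms of that ring in the product: C4, N6, N3, N2 and N5, a five-membered ring with four nitrogens and one carbon. It is fused to the six-membered ring, and C4 and N5 belong to both rings. As drawn, N5-N2 forms and no bond breaks. Nothing joins from outside: one molecule goes in and one comes out, with the same atoms, so this is an isomerisation within one molecule. N5 has two neighbours on the left side and three on the right. The formal charges of the azide are gone in the product as drawn. The chlorophenyl group is drawn identically on both sides and carries no labelled atom.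

How high is the barrier to this closure? No structure was relaxed in a solvent: each number there rests on single points at the gas-phase geometries and is set against the gas phase; energies are electronic, at B3LYP-D3(BJ)/def2-SVP, the barrier counted from the minimum at the reactant end of the path; 0.5 kcal/mol or less counts as about the same. The calculation gives the closure a barrier of 20.8 kcal/mol in the gas phase. Acetonitrile lowers the barrier by 1.5 kcal/mol in the conductor-like model and lowers it by 2.3 kcal/mol in SMD. Toluene lowers the barrier by 0.8 kcal/mol in the conductor-like model and lowers it by 1.5 kcal/mol in SMD. In the conductor-like model the barrier comes out 0.7 kcal/mol lower in acetonitrile than in toluene. The charges are IAO charges. The labelled atoms are C4, the ring carbon that carries the azide, N5, the ring nitrogen beside it, and N6, N3 and N2, the azide nitrogens from C4 outward; at them N5-N2 forms, and C4-N6, N6-N3 and N3-N2 change in bond order. At the transition state the labelled atoms bear 0.38 e less charge, signs aside, than at the reactant end of the path. Take 100 steps computed alike whose labelled atoms bear over 0.10 e less charge, signs aside, at the transition state: acetonitrile in the conductor-like model lowers the barrier in 31 of them, leaves it about the same in 35 and raises it in 34; this step is among the 31 with the lower barrier; in SMD acetonitrile lowers this step's barrier.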